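As drawn, `C[C:4](=[O:5])[C:7](c1ccccn1)=[C:6]=[O:8].C[C:9]#[C:10]C>>C[c:4]1[o:5][c:9](C)[c:10](C)[c:6](=[O:8])[c:7]1-c1ccccn1` puts a methyl group on C4, a pyridine ring on C7, and one methyl group on each of C9 and C10. The step drawn here, read from left to right, is a [4+2] cycloaddition of an alpha-oxoketene with an alkyne to a 4H-pyran-4-one.

The oxoketene partner offers a short chain of reacting atoms. O5 is the oxygen of an acetyl group, doubly bonded to C4, and C4 carries that group's methyl. C4 is singly bonded to C7. C7 is doubly bonded to C6, and C6 is doubly bonded to O8, which gives the ketene unit. The third neighbour of C7 is a carbon of the pyridine ring, the ring carbon adjacent to the ring nitrogen. The chain O5, C4, C7, C6 therefore has an oxygen at one end and a carbon at the other, and no hydrogen sits on any of these four atoms. The alkyne partner is a chain of four carbons, with C9 and C10 at its triple bond and a methyl group on each. Its two ends carry the same group, so the labels alone tell C9 from C10.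

What must change can be read by laying the two partners beside the product. Two bonds form: O5-C9 joins the oxygen end of the chain to one alkyne carbon, and C6-C10 joins the carbon end to the other. No drawn bond breaks. The product's ring has six members, in the order O5, C9, C10, C6, C7, C4. Inside it, O5-C4 drops to a single bond, C4-C7 rises to a double bond, and C7-C6 drops to a single bond. C9-C10, triple in the alkyne, is drawn double in the product. O8 stays on C6 as a carbonyl oxygen outside the ring. The three methyl groups and the pyridine ring keep their places: in the product, C4, C9 and C10 each bear a methyl group, C7 bears the pyridine ring, and the ring oxygen O5 lies between C4 and C9.

At B3LYP-D3(BJ)/def2-SVP in the gas phase: electronic energies, counted from the complex of the two partners; a bond's progress is the share made of its change in Wiberg bond order between the path's two ends. 21.7 kcal/mol is the barrier, -55.5 kcal/mol the reaction energy. The saddle point in numbers: O5-C9 2.41 Å (bond order 0.09) and C6-C10 1.85 Å (bond order 0.49). The 102 steps of its class, computed alike, have a median of 24% for how far the two forming bonds have come at the saddle point, and eight of ten lie between 15% and 27%; here it is 27% on the mean: this step lies at the upper edge of that span, within a point of its end. Cut in two at their median reaction energy, -58.8 kcal/mol, these steps part so: the more downhill half has its saddle points at a median of 21%, the other half at 26%: in this class the bonds have come less far at the saddle points of the more downhill steps; this step is of the less downhill half. Taken class by class, 116 classes computed alike: the classes' saddle points lie at a median of 27% in the third with the most downhill median reaction energies (-107.7 kcal/mol to -31.9 kcal/mol), 40% in the middle third, 51% in the third at the uphill end (-6.0 kcal/mol to +37.8 kcal/mol); this step's class, at -58.8 kcal/mol, belongs to the first third; for related steps textbooks know this direction, the more downhill the earlier the saddle point, as the Hammond postulate. Over the steps of this step's class the bond in O5-C9's place is the further along at the saddle point in 0 of every 100, the one in C6-C10's place in 81; in 19 the two are level or no call can be made; in this step C6-C10 is the further along. In this step's class the bonds have come within 9 points of the class's median in eight of ten or more of the steps: so much to allow for on a next step of the class; less far the more downhill that next step is.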